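`CC(=O)N(C)[C:1]1=[C:4](C)[CH2:3][S@@:5](=O)[O:9][CH2:2]1`

Six atoms make up the ring in which the bonds change: C1, C4, C3, S5, O9 and C2. The step is drawn as `CC(=O)N(C)[C:1]1=[C:4](C)[CH2:3][S@@:5](=O)[O:9][CH2:2]1>>CC(=O)N(C)[C:1]([C:4](C)=[CH2:3])=[CH2:2].O=[S:5]=[O:9]`. The step drawn here, read from left to right, is a retro-hetero-Diels-Alder loss of sulfur dioxide from a sultine to a diene. C1 carries an amide nitrogen with a methyl group and an acetyl group, C4 carries a methyl group, and C2 and C3 are the methylene ends of the ring. Two bonds break, C3-S5 and C2-O9, and the ring opens into two molecules. C3-C4 and C1-C2 rise to double bonds, C4-C1 drops to a single bond, and O9-S5 gains double-bond character. Sulfur dioxide leaves, and the diene remains.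

One saddle point connects these structures, yet its barrier can be quoted as several numbers. How high does it stand? What number does each kind of energy give? How far does the number move when the geometries stay and the level of theory changes?

The setting, unless another is named: electronic energy, ωB97M-V/def2-TZVP//B3LYP-D3(BJ)/def2-SVP, the gas phase, with a barrier measured from the reactant at its lowest located minimum. For that setting, the step has a barrier of 29.4 kcal/mol above the reactant at its lowest located minimum, in electronic energy at ωB97M-V/def2-TZVP//B3LYP-D3(BJ)/def2-SVP in the gas phase. Zero-point energy is the vibrational energy that a molecule retains even in its lowest vibrational state. With this term included, the step has a barrier of 27.7 kcal/mol above the reactant at its lowest located minimum, in electronic energy with zero-point energy at ωB97M-V/def2-TZVP//B3LYP-D3(BJ)/def2-SVP in the gas phase. Enthalpy is next, with a barrier of 27.7 kcal/mol above the reactant at its lowest located minimum, in enthalpy at ωB97M-V/def2-TZVP//B3LYP-D3(BJ)/def2-SVP in the gas phase. Free energy in its harmonic form comes to a barrier of 27.9 kcal/mol above the reactant at its lowest located minimum, in free energy (harmonic, 1 atm) at ωB97M-V/def2-TZVP//B3LYP-D3(BJ)/def2-SVP in the gas phase. A different treatment of the low modes brings a barrier of 27.6 kcal/mol above the reactant at its lowest located minimum, in free energy (low modes after Grimme, 1 atm) at ωB97M-V/def2-TZVP//B3LYP-D3(BJ)/def2-SVP in the gas phase. The standard state is the last thing to vary. For the harmonic treatment, the other standard state gives a barrier of 27.9 kcal/mol above the reactant at its lowest located minimum, in free energy (harmonic, 1 M) at ωB97M-V/def2-TZVP//B3LYP-D3(BJ)/def2-SVP in the gas phase. For the treatment of the low modes, it gives a barrier of 27.6 kcal/mol above the reactant at its lowest located minimum, in free energy (low modes after Grimme, 1 M) at ωB97M-V/def2-TZVP//B3LYP-D3(BJ)/def2-SVP in the gas phase.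

The level at which the geometries were optimised offers the same comparison as a shift. For the zero-point term, at B3LYP-D3(BJ)/def2-SVP in the gas phase, electronic energy with zero-point energy in place of electronic energy lowers the barrier, counted from the reactant at its lowest located minimum, by 1.7 kcal/mol. For the treatment of the low modes, at B3LYP-D3(BJ)/def2-SVP in the gas phase, free energy (low modes after Grimme, 1 atm) in place of electronic energy lowers the barrier, counted from the reactant at its lowest located minimum, by 1.8 kcal/mol.

Now the geometries stay fixed and the level of theory changes. For this comparison, one set of structures, the saddle point and the minima on both sides as optimised at B3LYP-D3(BJ)/def2-SVP, gives a barrier in electronic energy above the reactant at its lowest located minimum in the gas phase of 25.0 kcal/mol at B3LYP-D3(BJ)/def2-SVP, 23.9 kcal/mol at B3LYP-D3(BJ)/6-31G(d), 30.3 kcal/mol at ωB97X-D/6-311+G(d,p), 33.5 kcal/mol at ωB97X-D/def2-SVP and 29.4 kcal/mol at ωB97M-V/def2-TZVP. With the basis set changed, from B3LYP-D3(BJ)/def2-SVP to B3LYP-D3(BJ)/6-31G(d)//B3LYP-D3(BJ)/def2-SVP the barrier, counted from the reactant at its lowest located minimum, falls by 1.1 kcal/mol; both barriers are in electronic energy in the gas phase. With the functional changed and the basis set kept, from B3LYP-D3(BJ)/def2-SVP to ωB97X-D/def2-SVP//B3LYP-D3(BJ)/def2-SVP the barrier, counted from the reactant at its lowest located minimum, rises by 8.5 kcal/mol; both barriers are in electronic energy in the gas phase. With both changed, from B3LYP-D3(BJ)/def2-SVP to ωB97X-D/6-311+G(d,p)//B3LYP-D3(BJ)/def2-SVP the barrier, counted from the reactant at its lowest located minimum, rises by 5.3 kcal/mol; both barriers are in electronic energy in the gas phase.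

Where does the step lead? The path closes with a reaction energy of 4.6 kcal/mol between the minima at the two ends of the path, in electronic energy at ωB97M-V/def2-TZVP//B3LYP-D3(BJ)/def2-SVP in the gas phase. The geometry's own level gives a reaction energy of 5.1 kcal/mol between the minima at the two ends of the path, in electronic energy at B3LYP-D3(BJ)/def2-SVP in the gas phase. The path computed for this step runs through the exo saddle point, though the endo one is lower in energy.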